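In `CC[C:6]#[N+:2][CH2-:7].CCC[C:3]#[N:5]>>CCC[C:3]1=[N:5][CH2:7][N:2]=[C:6]1CC`, the bonds to be made are C6-C3 and C7-N5. As drawn, from left to right, this step is a 1,3-dipolar cycloaddition of a nitrile ylide to a cyano group. The left side holds two molecules. The ylide `[CH2-:7][N+:2]#[C:6]CC` is an open chain whose reacting part runs from C6 through N2 to C7. C6 carries an ethyl group and is joined to N2 by a triple bond. N2 bears a formal positive charge, and C7, a methylene end, bears a formal negative charge. The other molecule, `CCC[C:3]#[N:5]`, has a propyl group on C3, and its cyano group is the triple bond C3-N5. The right side holds one molecule, `CCC[C:3]1=[N:5][CH2:7][N:2]=[C:6]1CC`, a five-membered ring with two nitrogen atoms and no formal charges. C6-C3 is a new bond, and it joins the carbon that carries the ethyl group to the carbon that carries the propyl group. C7-N5, the other new bond, links the methylene end to the nitrogen of the cyano group. Of the connections drawn on the left, none is gone on the right. C3-N5 is drawn as a triple bond on the left and as a double bond on the right. Between N2 and C6 the drawing also shows a triple bond on the left and a double bond on the right. Each reaction energy is the difference between the separate, relaxed molecules of the two sides: what the product side has, less what the reactant side has; in this class two molecules become one; the level is B3LYP-D3(BJ)/def2-SVP in the gas phase, for geometries and harmonic frequencies too; free energies are for ideal gases at 298.15 K, each species at 1 atm. In electronic energy the reaction energy is -61.7 kcal/mol, in free energy -43.0 kcal/mol: this step's correction comes to +18.7 kcal/mol. The entropy term alone comes to +14.9 kcal/mol: the product is one molecule where two moved and turned freely, and that motion is now vibration; the remaining +3.8 kcal/mol of the correction comes from zero-point energy and thermal enthalpy. Class aside, over 22,021 computed steps in which two molecules become one, none larger than 28 non-hydrogen atoms, the median of the corrections is +18.1 kcal/mol and four in five fall between +16.1 kcal/mol and +19.7 kcal/mol; without a class to go by, the estimate is the electronic reaction energy plus 18.1 kcal/mol, give or take 2.0 kcal/mol. That count is mostly of cycloadditions, though, and a whole class of any kind can lie outside its margin, often at about 15 kcal/mol. Set apart as this class, 39 counted steps show a median correction of +18.8 kcal/mol, with +18.3 kcal/mol to +19.8 kcal/mol for four in five; this step lies inside that range. The reaction energy in free energy of a further step of this class is estimated by its electronic reaction energy plus 18.8 kcal/mol, the margin being 1.0 kcal/mol, as far as that range reaches from the median; the two margins come from how far the corrections scatter; the error of the level itself is in neither. This step by the coarser rule: -43.6 kcal/mol, against -43.0 kcal/mol from the calculation, a gap of 0.6 kcal/mol, inside that rule's margin of 2.0 kcal/mol. With the class known, -61.7 kcal/mol plus 18.8 kcal/mol comes to -42.9 kcal/mol, which leaves 0.1 kcal/mol to the computed -43.0 kcal/mol, inside the class's margin of 1.0 kcal/mol; the nearer estimate is the class's.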